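`C[S:5](C)=O.N#Cc1cccc([C:1](=[O:9])[O:2][OH:7])c1`

How far apart do two kinds of calculation put the barrier of this step, and what should I allow for on a next step of its kind?

Let us begin with what stands at the reacting atoms. Sulfur S5 carries two methyl groups and a double-bonded oxygen. O7 is the end oxygen of a peroxy chain: it carries H7 and is bonded to O2, and O2 sits on the carbonyl carbon C1, whose double bond goes to O9. C1 stands on a benzene ring with a cyano group meta to it. The step as drawn is `C[S:5](C)=O.N#Cc1cccc([C:1](=[O:9])[O:2][OH:7])c1>>C[S:5](C)(=O)=[O:7].N#Cc1cccc([C:1]([OH:9])=[O:2])c1`.

As drawn, from left to right, this step is an oxidation of a sulfoxide to a sulfone by a peracid. The barrier is computed for the neutral sulfoxide and the neutral peracid in the gas phase, so it gives no rate, and this step alone does not show how a sulfoxide compares with its sulfide.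

Look at O7. S5-O7 forms and O7-O2 breaks, so O7 passes from the peracid to sulfur. O7-H7 breaks as well and H7-O9 forms, so H7 ends on the oxygen that was the carbonyl oxygen. At C1, C1-O9 drops to a single bond and O2-C1 rises to a double bond. New on the right are a sulfur with two double-bonded oxygens in `CS(C)(=O)=O` and a carboxyl group on the ring in `N#Cc1cccc(C(=O)O)c1`.

Electronic energies in the gas phase, barriers from the separated molecules; both levels on geometries from B3LYP-D3(BJ)/def2-SVP. This step's barrier reads 17.9 kcal/mol at M06-2X/def2-TZVP and 14.7 kcal/mol at ωB97M-V/def2-TZVP, a move by -3.2 kcal/mol. The class's own record, 44 steps computed alike: a median move of -3.4 kcal/mol, eight of ten from -3.8 kcal/mol to -3.1 kcal/mol: this step lies inside that span. Take the barrier at M06-2X/def2-TZVP of a next step computed alike and add the median of its class; the barrier at ωB97M-V/def2-TZVP should lie within 0.4 kcal/mol of that: the sum lay that near in eight of ten or more of the steps counted. Taken as it is, this step's barrier at M06-2X/def2-TZVP misses the one at ωB97M-V/def2-TZVP by 3.2 kcal/mol; the class's median added gives a sum of 14.5 kcal/mol, 0.2 kcal/mol away: within the allowance. This step is itself among the 44 steps counted.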